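`CC(=O)/[CH:1]=[N+:9](\C)[CH2-:4].COB(OC)[C:2]#[CH:6]`

Which bonds have to be made and which broken among the labelled atoms C1, C2, C4, C6 and N9 of `CC(=O)/[CH:1]=[N+:9](\C)[CH2-:4].COB(OC)[C:2]#[CH:6]>>COB(OC)[C:2]1=[CH:6][C@@H:1](C(C)=O)[N:9](C)[CH2:4]1`?

The step drawn here, read from left to right, is a 1,3-dipolar cycloaddition of an azomethine ylide to an alkyne.

You start from two molecules. The ylide carries a positive charge on N9 and a negative charge on its methylene end, C4. N9 also bears a methyl group and is double-bonded to C1, which holds one hydrogen and an acetyl group. What is the partner? It is a terminal alkyne: C6 holds a hydrogen, and C2 holds a boron atom with two methoxy groups.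

What is new on the product side? C1-C6 forms, and C4-C2 forms. And what is gone? No pair of atoms bonded on the left stands apart on the right. The triple bond C6-C2 is drawn as a double bond in the product, and the carbon-nitrogen double bond at C1 is drawn as a single bond.

What have you made? A neutral molecule with a five-membered ring of C1, C6, C2, C4 and N9, with the formal charges gone from N9 and C4. C1 is drawn with a defined configuration, and its four neighbours are a hydrogen, the acetyl group, N9 and C6.

Both levels are run on one set of geometries, from B3LYP-D3(BJ)/def2-SVP; the comparison is of electronic energies in the gas phase; reaction energies are differences between the separate, relaxed molecules of the two sides.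

At B3LYP-D3(BJ)/def2-SVP this step's reaction energy is -65.9 kcal/mol; at ωB97M-V/def2-TZVP it is -69.9 kcal/mol, a shift of -4.0 kcal/mol.

Over 482 counted steps of this class, the shift has a median of -3.8 kcal/mol, eight of ten from -5.5 kcal/mol to -1.4 kcal/mol; this step is among those counted and lies inside that span.

On a further step of the class, take 3.8 kcal/mol off its reaction energy at B3LYP-D3(BJ)/def2-SVP to estimate the one at ωB97M-V/def2-TZVP; the margin is 2.4 kcal/mol (how far the span above reaches from its median); the margin tells how well the one level can stand in for the other in this class, not how accurate either is.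

Worked on this step, -65.9 kcal/mol less 3.8 kcal/mol makes -69.7 kcal/mol; the calculation at ωB97M-V/def2-TZVP has -69.9 kcal/mol, a gap of 0.2 kcal/mol, inside the margin.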